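Question: how high is the barrier for the opening of the trioxolane ring of `C[C@@H:9]1[O:8][O:2][O:4][C@H:3]1C(C)(C)C`, and which numbers can all claim that name?

Read the ring as drawn. Five atoms make it up: the carbons C3 and C9 and the chain of three oxygens O4, O2 and O8. C3 carries a tert-butyl group and is bonded to O4. C9 carries a methyl group and is bonded to O8. In this step C9-C3 breaks and O2-O4 breaks. O4-C3 rises to a double bond and gives the aldehyde `CC(C)(C)C=O`. C9-O8 rises to a double bond and gives the carbonyl oxide `C/C=[O+]/[O-]`.

The forecaster reasoned that an oxygen-oxygen bond in such a ring is already weak. It reasoned that this bond would stretch easily and that the carbon-carbon bond would lengthen in the same motion. The barrier was therefore expected to be that of an easy ring opening. For the reaction energy, the forecaster argued that weak ring bonds are traded for a strong carbonyl group, but it thought that the carbonyl oxide costs energy. The balance should, in the forecaster's view, fall on the side of a release of energy.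

Now the convention: energies are given in electronic energy at ωB97M-V/def2-TZVP//B3LYP-D3(BJ)/def2-SVP in the gas phase, unless something else is named, and a barrier is counted from the reactant at its lowest located minimum. For the saddle point the calculation finds a barrier in electronic energy above the reactant at its lowest located minimum at ωB97M-V/def2-TZVP//B3LYP-D3(BJ)/def2-SVP in the gas phase that comes to 27.5 kcal/mol. The blind forecast of 17.0 kcal/mol for the barrier in electronic energy above the reactant at its lowest located minimum at ωB97M-V/def2-TZVP//B3LYP-D3(BJ)/def2-SVP in the gas phase came out 10.5 kcal/mol too low. On the balance between the two sides, the blind forecast of -6.0 kcal/mol for the reaction energy in electronic energy between the separate, relaxed molecules of the two sides at ωB97M-V/def2-TZVP//B3LYP-D3(BJ)/def2-SVP in the gas phase came out 10.9 kcal/mol too low.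

The same saddle point can be quoted in other kinds of energy. With the vibrations included, going from electronic energy to electronic energy with zero-point energy at B3LYP-D3(BJ)/def2-SVP in the gas phase lowers the barrier, counted from the reactant at its lowest located minimum, by 2.2 kcal/mol. The next kind is a barrier in enthalpy above the reactant at its lowest located minimum at ωB97M-V/def2-TZVP//B3LYP-D3(BJ)/def2-SVP in the gas phase that comes to 25.6 kcal/mol. Then comes a barrier in free energy (harmonic, 1 atm) above the reactant at its lowest located minimum at ωB97M-V/def2-TZVP//B3LYP-D3(BJ)/def2-SVP in the gas phase that comes to 25.0 kcal/mol. With the other treatment of the low modes one has a barrier in free energy (low modes after Grimme, 1 atm) above the reactant at its lowest located minimum at ωB97M-V/def2-TZVP//B3LYP-D3(BJ)/def2-SVP in the gas phase that comes to 25.0 kcal/mol. The standard state of a free energy for dissolved species is a fixed concentration of one mole per litre in place of a fixed gas pressure. Quoted in that state, the step has a barrier in free energy (low modes after Grimme, 1 M) above the reactant at its lowest located minimum at ωB97M-V/def2-TZVP//B3LYP-D3(BJ)/def2-SVP in the gas phase that comes to 25.0 kcal/mol. ωB97M-V/def2-TZVP puts the barriers of this class too high, and here B3LYP-D3(BJ)/def2-SVP happens to be the better guide: in the gas phase it gives this step an electronic barrier of 17.6 kcal/mol above the reactant at its lowest located minimum.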